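Question: which bonds are new and which are gone between the two sides of this step, and what stands at the reacting atoms?

In `[CH:7]#[N+:9][NH-:2].COC(=O)[C:1](CO)=[CH2:3]>>COC(=O)[C@@:1]1(CO)[CH:7]=[N:9][NH:2][CH2:3]1`, C1 of the alkene carries a methyl ester group and a hydroxymethyl group, while its partner C3 is a bare methylene end. The step drawn here, read from left to right, is a 1,3-dipolar cycloaddition of a nitrile imine to an alkene.

The nitrile imine `[CH:7]#[N+:9][NH-:2]` is a chain of three heavy atoms, C7, N9 and N2, with a formal positive charge on N9 and a formal negative charge on N2. The alkene `[CH2:3]=[C:1](CO)C(=O)OC` has its double bond between C1 and C3. The product `COC(=O)[C@@:1]1(CO)[CH:7]=[N:9][NH:2][CH2:3]1` is one neutral molecule with a ring of five atoms: C1, C7, N9, N2 and C3.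

Two bonds are new on the product side. C7-C1 forms between the carbon end of the chain and the alkene carbon that bears the ester group, and N2-C3 forms between the nitrogen end of the chain and the methylene end. C1-C3 drops to a single bond. C7-N9, a triple bond on the reactant side, stands as a double bond in the ring. No pair of atoms loses its bond entirely, and the formal charges on N9 and N2 are gone. C1 is drawn with a defined configuration in the product.

Geometries, harmonic frequencies and energies are all computed at B3LYP-D3(BJ)/def2-SVP in the gas phase; a reaction energy here is the product side's energy less the reactant side's, taken between the separate, relaxed molecules of the two sides; throughout this class two molecules become one. A correction of +6.1 kcal/mol leads from this step's reaction energy of -62.0 kcal/mol in electronic energy to -55.9 kcal/mol with zero-point energy. The correction is a change in zero-point energy, the energy that every vibration keeps even at absolute zero: two molecules end as one, so free motion has turned into further vibrations, and the product side holds more zero-point energy. Across all classes, over 22,029 computed steps in which two molecules become one (none larger than 28 non-hydrogen atoms), around a median of +4.5 kcal/mol, four in five of the corrections lie from +3.4 kcal/mol to +5.6 kcal/mol; a step of an unknown class can go by this: add 4.5 kcal/mol to its electronic reaction energy, give or take 1.1 kcal/mol. That margin comes from the classes counted, most of them cycloadditions, and holds less often outside them. Counting this class alone, 324 steps give a median correction of +5.7 kcal/mol, four in five between +4.5 kcal/mol and +6.3 kcal/mol; the step told here stands inside that range. The class's rule gives a further step's reaction energy with zero-point energy as its electronic reaction energy plus 5.7 kcal/mol, give or take 1.2 kcal/mol, that range's farthest reach from its median; such a margin covers the correction alone and says nothing of how accurate either reaction energy is. On this step, by the count of molecules alone, -62.0 kcal/mol plus 4.5 kcal/mol gives -57.5 kcal/mol, 1.6 kcal/mol from the computed -55.9 kcal/mol: outside the count's margin of 1.1 kcal/mol. By the class's median, -62.0 kcal/mol plus 5.7 kcal/mol, the estimate for this step is -56.3 kcal/mol: a gap of 0.4 kcal/mol to the computed -55.9 kcal/mol, inside the class's margin of 1.2 kcal/mol; the nearer estimate is the class's.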